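Let's read this one straight off the drawing: `C/[N+:6]([CH2-:7])=[CH:9]\[C:5](C)=O.C[C:3]#[C:4]Br>>C[N:6]1[CH2:7][C:3](C)=[C:4](Br)[C@H:9]1[C:5](C)=O`. Which groups sit at the reacting atoms? Start with the left-hand partner, `C/[N+:6]([CH2-:7])=[CH:9]\[C:5](C)=O`. N6 bears a methyl group and a formal positive charge. It is bonded to C7, a methylene end with a formal negative charge, and by a double bond to C9. C9 carries one hydrogen and an acetyl group, whose carbonyl carbon is C5. Now take the other partner, `C[C:3]#[C:4]Br`. You see a triple bond between C3 and C4. C3 bears a methyl group, C4 bears a bromine atom, and neither of these two carbons carries a hydrogen.

The step drawn here, read from left to right, is a 1,3-dipolar cycloaddition of an azomethine ylide to an alkyne.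

What do you have to change to get from the left side of the arrow to the right? Two bonds form: C9-C4 is one new bond and C7-C3 is the other. Look at the pairing. The carbon with the acetyl group meets the carbon with the bromine atom, and the methylene end meets the carbon with the methyl group. Each partner gives two atoms to the new bonds: C7 and C9 from the ylide, C3 and C4 from the alkyne. N6 stands between C7 and C9, so the ylide brings a chain of three atoms and the alkyne brings two.

And what becomes of the triple bond? In the product, `C[N:6]1[CH2:7][C:3](C)=[C:4](Br)[C@H:9]1[C:5](C)=O`, C4-C3 is drawn as a double bond, with the bromine atom still on C4 and the methyl group still on C3, and N6-C9 has dropped from a double bond to a single bond. Now walk round the new ring: N6, C7, C3, C4, C9, and back to N6. That is a ring of five atoms. What about the formal charges? The product has none on N6 or on C7, and N6 still bears its methyl group. The acetyl group stands on C9 on both sides of the arrow, and C9 keeps its one hydrogen. The product is drawn with a defined configuration at C9.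

Energies are electronic, at B3LYP-D3(BJ)/def2-SVP in the gas phase, counted from the complex of the two partners; how far a bond has come means the share made of its change in Wiberg bond order between the path's two ends. 7.9 kcal/mol up to the saddle point, -69.4 kcal/mol from end to end of the path. The saddle point in numbers: C9-C4 2.56 Å (bond order 0.18) and C7-C3 2.40 Å (bond order 0.22). At the saddle point the two forming bonds have come 20% of their way on the mean; its class, 123 steps computed alike, has a median of 21%, with eight of ten from 15% to 23%: this step lies inside that span. These steps split at their median reaction energy, -67.2 kcal/mol: the more downhill half has its saddle points at a median of 19%, the other half at 22%: in this class the bonds have come less far at the saddle points of the more downhill steps; this step is of the more downhill half. Its class beside two others computed alike, in the order of their median reaction energies; each gives that median and the median of how far the bonds have come at the saddle points: this step's class, 123 steps: -67.2 kcal/mol, 21%; a four-electron ring opening of a 2H-oxete, 209 steps: -27.6 kcal/mol, 48%; a 1,3-dipolar cycloaddition of nitrous oxide to an alkene, 71 steps: +0.9 kcal/mol, 42%. Within 6 points of the median of this step's class: there lie eight of ten or more of its steps, and so much a next step of the class has to allow for; less far the more downhill that next step is. At the more reliable ωB97M-V/def2-TZVP the median reaction energy for the 1,3-dipolar cycloaddition of nitrous oxide to an alkene would be about -5 kcal/mol in place of +0.9 kcal/mol, so over half of the steps counted for it are downhill, not uphill.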